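Bonds to make and break in `C/[CH:9]=[C:4](\O)[NH:8][CH:3]=O>>[H]/[N:8]=[C:4](\O)[CH:9](C)[CH:3]=O`: C3-C9 forms, N8-C3 breaks. Steps of two public data sets, computed anew, with the same pattern of forming, breaking and order-changing bonds between the same elements make up its class.

The reactant is an open chain with no ring. C9 is an alkene carbon: it bears one hydrogen and a methyl group, and it is double-bonded to C4. C4 has no hydrogen of its own; besides C9 it carries a hydroxyl group and N8. N8 bears one hydrogen and links C4 to C3. C3 is the carbon of a formyl group, with one hydrogen, a double bond to oxygen, and a single bond to N8. So the formyl group starts out on nitrogen, and the carbon it has to reach is two bonds away from that nitrogen.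

The step carries the formyl group from N8 to C9. N8-C3 is lost and C3-C9 is the new bond. In the same step N8-C4 rises to a double bond and C4-C9 drops to a single bond. No hydrogen changes its atom here, and the hydroxyl group stays on C4. The four reacting atoms are C3, N8, C4 and C9, and at the saddle point they form a ring of four atoms.

The product is again an open chain. New in it are a carbon-nitrogen double bond between C4 and N8, which leaves N8 bearing one hydrogen and no other substituent, and a saturated C9, which now bears hydrogen, the methyl group, the formyl group and C4.

Both barriers are electronic energies in the gas phase, counted from the minimum at the reactant end of the path, on geometries from B3LYP-D3(BJ)/def2-SVP. -0.2 kcal/mol: by so much this step's barrier moves from B3LYP/def2-SVP, 47.6 kcal/mol, to B3LYP-D3(BJ)/def2-SVP, 47.4 kcal/mol. Its class, 196 steps computed alike, has a median of -0.1 kcal/mol for that change, with eight of ten from -1.3 kcal/mol to +0.7 kcal/mol: this step lies inside that span. The class's median move, -0.1 kcal/mol, is small: what counts on a next step of this class computed alike is the allowance: the barrier at B3LYP/def2-SVP with the median added came within 1.2 kcal/mol of the barrier at B3LYP-D3(BJ)/def2-SVP in eight of ten or more of these steps. This step's own sum, 47.5 kcal/mol, misses its barrier at B3LYP-D3(BJ)/def2-SVP by 0.1 kcal/mol: within the allowance; without the median added the miss is 0.2 kcal/mol; this step is itself among the 196 steps counted.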